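Can you walk me along this step, from the two partners to the ring?

Gladly, and we begin at the reactant end, with both partners exactly as drawn: `C1CC1[N+:9](=[CH2:5])[O-:3].CC/[CH:4]=[N:2]/C>>CC[C@H:4]1[CH2:5][N:9](C2CC2)[O:3][N:2]1C`.

The step drawn here, read from left to right, is a 1,3-dipolar cycloaddition of a nitrone to an imine.

This way round is one of two ways in which these two partners could add; calculation alone does not settle which way such partners take in an experiment.

Read the left partner atom by atom. N9 carries the formal positive charge and holds three groups: a three-membered carbon ring, a double bond to the methylene carbon C5, and a single bond to O3, which carries the formal negative charge. Now the right partner. C4 bears an ethyl group and a hydrogen, a double bond joins it to N2, and N2 bears a methyl group.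

Compare this with the right-hand side of the arrow. C5 is joined to C4 there, and O3 is joined to N2, so a ring of five atoms closes: C4, C5, N9, O3 and N2. Two bonds form, C5-C4 and O3-N2. C5-N9 drops to a single bond, and C4-N2 drops to a single bond. N9-O3 is drawn single on both sides of the arrow, and N9 and O3 carry no formal charge on the right. The three-membered ring stays on N9, the ethyl group on C4 and the methyl group on N2. The transition state of this path is the exo one, and its reacting atoms form a ring of five.

For what comes next, unless the sentence names something else, read every energy as electronic energy at B3LYP-D3(BJ)/def2-SVP in the gas phase and every barrier as measured from the complex of the two partners. In the same way, the bond orders are of Wiberg's kind, in the IAO basis.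

Take the two pairs of atoms that have to join, C5 with C4 and O3 with N2; along the computed path, at 24% of the stretch of the path in which the bonds change, the electronic energy at B3LYP-D3(BJ)/def2-SVP in the gas phase is 18.5 kcal/mol above the complex of the two partners, with C5-C4 at 2.33 Å (bond order 0.15), O3-N2 at 2.43 Å (0.09).

How high is the pass that the two partners have to cross? The calculation finds a barrier of 27.5 kcal/mol at B3LYP-D3(BJ)/def2-SVP in the gas phase, in electronic energy, above the complex of the two partners. Beside it stands a barrier of 31.5 kcal/mol at ωB97M-V/def2-TZVP//B3LYP-D3(BJ)/def2-SVP in the gas phase, in electronic energy, above the complex of the two partners.

And where on the way does that pass lie? The transition state lies at 52% of the stretch of the path in which the bonds change.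

How far have the bond changes come there? Judged by how far the bond changes have come at the transition state, 46% on average (under 40% early, over 60% late), the transition state is central; the per cent of the stretch says where it lies on the way, which is another measure.

Do C5-C4 and O3-N2 change together or one after the other? Along the path O3-N2 lags behind C5-C4.

Which of the two has come further at the transition state? At the transition state, C5-C4 is further along than O3-N2.

Where along the stretch does each bond reach the midpoint of its change? C5-C4 has made half of its change by 47% of the stretch of the path in which the bonds change, and O3-N2 has made half of its change by 65% of that stretch.

The path runs in one stage.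

Then take C5-C4 and O3-N2 once more: at 96% of the stretch of the path in which the bonds change, the electronic energy at B3LYP-D3(BJ)/def2-SVP in the gas phase is 15.6 kcal/mol above the complex of the two partners, with C5-C4 at 1.57 Å (bond order 0.94), O3-N2 at 1.62 Å (0.81).

From the point at 96% of that stretch the energy has 4.7 kcal/mol yet to fall to the minimum at the product end of the path.

For the whole step there is a 10.9 kcal/mol reaction energy at B3LYP-D3(BJ)/def2-SVP in the gas phase, in electronic energy, between the minima at the two ends of the path.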